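`N#C/[CH:9]=[CH:2]/[CH:7]=[CH2:4].CC(=O)/[CH:1]=[CH:8]/Cl`

Two bonds have to be made here: C4-C8 forms and C9-C1 forms. Nothing has to be cut outright. Within the diene `N#C/[CH:9]=[CH:2]/[CH:7]=[CH2:4]`, C4-C7 drops to a single bond and C2-C9 drops to a single bond, while C7-C2 rises to a double bond. In the second molecule, `CC(=O)/[CH:1]=[CH:8]/Cl`, C8-C1 drops to a single bond. C9 carries the cyano group, C1 the acetyl group, C8 the chlorine, and C4 is a plain methylene end. The drawn product `CC(=O)[C@H]1[C@@H](C#N)C=CC[C@@H]1Cl` is a cyclohexene with three stereocentres.

What does the crossing point look like? At the saddle point the reacting atoms form a ring of six atoms, the diene is s-cis and the approach is endo. That structure, and the minima on both sides of it, were optimised at B3LYP-D3(BJ)/def2-SVP in the gas phase. Every other level named below is a single point on those same structures.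

What has to be fixed before any height is quoted? The convention: what follows is electronic energy at B3LYP-D3(BJ)/def2-SVP in the gas phase wherever nothing else is named, with each barrier counted from the separated molecules.

How high is the crossing at the level that found the geometries? The calculation puts it at a 9.8 kcal/mol barrier in electronic energy above the separated molecules at B3LYP-D3(BJ)/def2-SVP in the gas phase. What remains once the dispersion term is left out? Then the answer is a 22.0 kcal/mol barrier in electronic energy above the separated molecules at B3LYP/def2-SVP//B3LYP-D3(BJ)/def2-SVP in the gas phase. What do the three levels with the other basis set say? One of them yields a 16.1 kcal/mol barrier in electronic energy above the separated molecules at M06-2X/def2-TZVP//B3LYP-D3(BJ)/def2-SVP in the gas phase. Next comes an 11.6 kcal/mol barrier in electronic energy above the separated molecules at PBE0-D3(BJ)/def2-TZVP//B3LYP-D3(BJ)/def2-SVP in the gas phase. The list closes with an 18.6 kcal/mol barrier in electronic energy above the separated molecules at ωB97X-D/def2-TZVP//B3LYP-D3(BJ)/def2-SVP in the gas phase.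

A sceptic also asks where the step ends. At the geometries' own level the computed result is a -39.9 kcal/mol reaction energy in electronic energy between the separate, relaxed molecules of the two sides at B3LYP-D3(BJ)/def2-SVP in the gas phase. Leaving the dispersion term out leaves a -28.1 kcal/mol reaction energy in electronic energy between the separate, relaxed molecules of the two sides at B3LYP/def2-SVP//B3LYP-D3(BJ)/def2-SVP in the gas phase. The three remaining levels return, in the same order, a -40.2 kcal/mol reaction energy in electronic energy between the separate, relaxed molecules of the two sides at M06-2X/def2-TZVP//B3LYP-D3(BJ)/def2-SVP in the gas phase, a -42.7 kcal/mol reaction energy in electronic energy between the separate, relaxed molecules of the two sides at PBE0-D3(BJ)/def2-TZVP//B3LYP-D3(BJ)/def2-SVP in the gas phase and a -39.8 kcal/mol reaction energy in electronic energy between the separate, relaxed molecules of the two sides at ωB97X-D/def2-TZVP//B3LYP-D3(BJ)/def2-SVP in the gas phase.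

How far, then, does each barrier stand from the one at the geometries' own level? For the dispersion term, at B3LYP-D3(BJ)/def2-SVP, in electronic energy, the D3(BJ) dispersion term lowers the barrier, counted from the separated molecules, by 12.2 kcal/mol. Set against B3LYP-D3(BJ)/def2-SVP, M06-2X/def2-TZVP//B3LYP-D3(BJ)/def2-SVP raises the barrier, counted from the separated molecules, by 6.3 kcal/mol, both in electronic energy in the gas phase. Set against B3LYP-D3(BJ)/def2-SVP, PBE0-D3(BJ)/def2-TZVP//B3LYP-D3(BJ)/def2-SVP raises the barrier, counted from the separated molecules, by 1.7 kcal/mol, both in electronic energy in the gas phase. Set against B3LYP-D3(BJ)/def2-SVP, ωB97X-D/def2-TZVP//B3LYP-D3(BJ)/def2-SVP raises the barrier, counted from the separated molecules, by 8.8 kcal/mol, both in electronic energy in the gas phase.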